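I start with what the forecaster could see: the structures, the bonds that change, the level and the medium. It could see no number of the calculation. I look at the same drawing now: `[N-:7]=[N+:9]=[O:1].CC(=O)OCC[C:5]#[CH:6]>>CC(=O)OCC[c:5]1[n:7][n:9][o:1][cH:6]1`. As drawn, from left to right, this step is a 1,3-dipolar cycloaddition of nitrous oxide to an alkyne. Partner A is `[N-:7]=[N+:9]=[O:1]`, which bears O1, N7 and N9, and partner B is `[CH:6]#[C:5]CCOC(C)=O`, which bears C5 and C6.

I read the atoms one at a time. Partner A is a chain of three atoms, with N9 in the middle, N7 at one end and O1 at the other. N7 carries the formal negative charge and N9 the formal positive one. Partner B holds the triple bond between C5 and C6. C5 bears the chain, two methylene groups long, that ends in the ester group. C6 bears a hydrogen. Two bonds form: O1-C6 and N7-C5. The drawn product holds a five-membered ring.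

Now the forecaster's line of thought. The forecaster judged partner A a reluctant dipole. Its linear form should be strongly stabilised. Its frontier orbitals should be low and poorly matched to a simple alkyne. Bending it toward the ring should cost a great deal. The forecaster judged the ester group a near spectator at its distance from the triple bond. The forecaster concluded that the climb should be a hard one.

What of the two new bonds? The forecaster reasoned that N7 would be the more nucleophilic end, with the larger orbital coefficient, but this is probably mistaken: in nitrous oxide the nucleophilic end is usually taken to be the oxygen. The forecaster expected C5 to host positive character better than C6. On the forecaster's reading of the dipole, O1 should be the less reactive end. N7-C5 should be the shorter new bond at the saddle point. O1-C6 should be the longer one. The forecaster assumed that the step would release limited energy once the bending was paid for. It reasoned that the saddle point should sit roughly midway along the path.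

That is the forecast. I turn to the calculation and take one item at a time. The saddle point carries a single imaginary frequency of 507i cm-1. The path runs in one stage. I begin with the carbon-oxygen contact. The optimised structure has O1-C6 at 2.10 Å at the transition state. The forecast of 2.30 Å for O1-C6 came out 0.20 Å too long. Next I take the carbon-nitrogen contact, N7-C5 at 2.04 Å. The forecast of 2.10 Å for N7-C5 came out 0.06 Å too long, which counts as a hit. The ring in the product has O1-C6 at 1.33 Å at the product end of the path and N7-C5 at 1.38 Å.

Energies are next, and I need their convention: unless the sentence names something else, read every energy as electronic energy at ωB97M-V/def2-TZVP on geometries from B3LYP-D3(BJ)/def2-SVP in the gas phase and every barrier as measured from the separated molecules. What does bending the partners cost, and what comes back? The 30.7 kcal/mol of electronic energy to distort partner A, the 10.4 kcal/mol of electronic energy to distort partner B and the electronic interaction energy of -17.6 kcal/mol between them add up to the barrier of 23.5 kcal/mol in electronic energy above the separated molecules at B3LYP-D3(BJ)/def2-SVP in the gas phase. I also want the frontier orbitals of the two molecules. The gap from the HOMO of partner B to the LUMO of partner A at B3LYP-D3(BJ)/def2-SVP, 6.9 eV, is smaller than the gap from the HOMO of partner A to the LUMO of partner B at B3LYP-D3(BJ)/def2-SVP, 9.6 eV. Now the height of the climb. Keeping the structures of the saddle point and of the minima on both sides as B3LYP-D3(BJ)/def2-SVP gave them, the barrier in electronic energy above the separated molecules in the gas phase is 23.5 kcal/mol at B3LYP-D3(BJ)/def2-SVP, 23.9 kcal/mol at PBE0-D3(BJ)/def2-SVP, 29.4 kcal/mol at ωB97X-D/6-311+G(d,p), 28.1 kcal/mol at ωB97X-D/def2-SVP and 29.0 kcal/mol at ωB97M-V/def2-TZVP. The blind forecast of 31.0 kcal/mol for the barrier in electronic energy above the separated molecules at ωB97M-V/def2-TZVP//B3LYP-D3(BJ)/def2-SVP in the gas phase came out 2.0 kcal/mol too high, which counts as a hit. For the whole step, I note a reaction energy of -45.6 kcal/mol in electronic energy between the separate, relaxed molecules of the two sides at ωB97M-V/def2-TZVP//B3LYP-D3(BJ)/def2-SVP in the gas phase. At this level, the step releases more energy than the forecaster's guess of a limited release suggested.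

One last question remains, and it needs a definition: by bond order is meant the Wiberg bond order in the IAO basis, at B3LYP-D3(BJ)/def2-SVP. How far have the bonds come at the saddle point? The two new bonds show a bond order of 0.30 for O1-C6 at the transition state and a bond order of 0.37 for N7-C5. The bonds inside the partners show a bond order of 1.43 for O1-N9, a bond order of 2.13 for N9-N7 and a bond order of 2.47 for C6-C5. O1-C6 has made 25% of its change in bond order. N7-C5 has made 30% of its change in bond order. The two forming bonds have made 28% of their change in bond order on average. The blind forecast that the transition state would be central does not hold: the saddle point is early.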